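How high is the barrier of the step `[c:5]1(ccc(S(=O)(=O)N)[cH:4][cH:2]1)NC(=S)Nc1c2ncc(c(C)n2nc1)C(OCC)=O.[CH3:3]>>c1(C)c(cnc2n1ncc2NC(=S)N[C:5]1C=CC(=[CH:4][C@H:2]1[CH3:3])S(=O)(N)=O)C(OCC)=O`, and how long is C2-C3 at the saddle?

On seeing the structures, the forecaster thought that attack at C2 would cost the ring its aromatic character. The change drawn is an addition of a small carbon radical to a ring carbon of a six-membered aromatic ring. The new bond C2-C3 forms between the methyl carbon C3 and the ring carbon C2, and C2 is bonded to C5 and C4. C5 carries the thiourea nitrogen. As drawn, C5-C2 and C2-C4 each drop to a single bond in the product.

The forecaster pictured the unpaired electron spread over C5, C4 and the ring carbon opposite C2. It expected the thiourea nitrogen to share the density on C5, and it expected part of that gain to be felt at the saddle point. The forecaster reasoned that the sulfonamide group would act mainly through its inductive pull. That pull should make the ring slightly more receptive to the mildly nucleophilic methyl radical. The forecaster judged that the neighbouring thiourea would add only a small penalty, since the methyl radical would be small and the forming bond long. It reasoned from the electronic barrier for methyl addition to an unactivated benzene ring, and it expected the nitrogen and the sulfonamide to bring that barrier down here. The forecaster argued that the entropy lost when two species become one should dominate the free energy barrier. It concluded that the step would be exothermic, and it expected an early transition state with C2-C3 long.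

Geometries and energies come from OrbMol v2, a neural network potential. Throughout, barriers count from the separated molecules, as gas-phase free energy (low modes after Grimme, 298 K, 1 atm).

The energy balance of the step is a -5.8 kcal/mol reaction energy between the separated, relaxed molecules of the two sides. The height of the step comes out as a barrier of 18.2 kcal/mol. The blind forecast of 16.5 kcal/mol for the barrier ended up 1.7 kcal/mol too low. One initial conformer underlies the barrier.

Now the geometry around C2. In the calculation, the reactant ring has a C5-C2 separation of 1.39 Å at the start of the path and a C2-C4 distance of 1.38 Å at the path's start. The product has C5-C2 of length 1.50 Å at the product end, a C2-C4 distance of 1.50 Å at the path's product end and a C2-C3 distance of 1.55 Å in the path's last minimum. At the transition state the ring and the forming bond show C5-C2 measuring 1.41 Å at the saddle, a C2-C4 distance of 1.41 Å at the saddle point and a C2-C3 distance of 2.19 Å in the transition state. The forecast of 2.29 Å for C2-C3 proved 0.10 Å too long. The potential was fitted to ωB97M-V with def2-TZVPD. A shift fitted to DFT on like steps raised the energy of the separated reactants by four tenths of a kcal/mol.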